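Which bonds have to be made and broken in `[CH:1]#[N+:8][CH2-:7].COCC[C:5]#[CH:9]>>COCC[C:5]1=[CH:9][CH:1]=[N:8][CH2:7]1`? Nothing breaks; C1-C9 and C7-C5 form.

As drawn, from left to right, this step is a 1,3-dipolar cycloaddition of a nitrile ylide to an alkyne.

What sits at the reacting atoms? In `[CH:1]#[N+:8][CH2-:7]`, C1 carries one hydrogen and a triple bond to N8, which bears the positive formal charge. N8 is singly bonded to C7, a methylene carbon with the negative formal charge. In `[CH:9]#[C:5]CCOC`, C9 is the alkyne end with one hydrogen, and C5 bears a methoxyethyl chain.

What does the product look like? C9-C5 drops to a double bond, and the carbon-nitrogen triple bond at C1 becomes a double bond. In `COCC[C:5]1=[CH:9][CH:1]=[N:8][CH2:7]1`, a five-membered ring runs through C5, C9, C1, N8 and C7, and its atoms are free of formal charge.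

As its zero a barrier has the separated molecules; the barriers told here are electronic energies, all at B3LYP-D3(BJ)/def2-SVP; no structure was relaxed in a solvent model: each such model acts on the gas-phase geometries as they are. For this step a barrier of 8.5 kcal/mol in the gas phase stands beside one of 10.3 kcal/mol in a conductor-like polarizable continuum model of acetonitrile: a change of +1.8 kcal/mol. Looking at all 305 counted steps of this class, the shifts centre on a median of +1.8 kcal/mol, with eight of ten inside +1.1 kcal/mol to +2.6 kcal/mol; this step is one of the counted; it lies within that span. Turning to a further step of this class, the estimate of the barrier in the conductor-like model of acetonitrile is the value in the gas phase plus 1.8 kcal/mol; the margin on that is 0.8 kcal/mol, the span's greatest distance from the median; that margin is on the change of medium alone. Put to this step, the rule gives 8.5 kcal/mol plus 1.8 kcal/mol, or 10.3 kcal/mol: to the tenth the barrier computed in the conductor-like model of acetonitrile; had nothing been added, 1.8 kcal/mol would lie between the two.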